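Bonds to make and break in `C/[CH:7]=[CH:2]/[CH-:3][N+:9]#[C:8]c1cccc(F)c1>>C[C@H:7]1[CH:2]=[CH:3][N:9]=[C:8]1c1cccc(F)c1`: C8-C7 forms, and nothing breaks as drawn. That new bond joins the carbon bearing the fluorophenyl group to the carbon bearing the methyl group. Reading the left side along its backbone: C7 is double-bonded to C2, C2 is joined to C3, C3 to N9, and N9 is triple-bonded to C8. C3 carries the formal minus charge and N9 the formal plus. On the right side those formal charges are gone. C2-C7 drops to a single bond, C3-C2 rises to a double bond and C8-N9 drops to a double bond. The product has a five-membered ring made of C7, C2, C3, N9 and C8, with the methyl group still on C7 and the fluorophenyl group still on C8.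

As drawn, from left to right, this step is a 1,5-electrocyclisation of a C-vinyl nitrile ylide.

The saddle point and the minima on both sides were optimised at B3LYP-D3(BJ)/def2-SVP, and every other level here is a single point on those structures. Open questions for later me: how high is the barrier at the geometry's own level, what does each other level do to it, and what reaction energy goes with each?

Before any energy, the convention: the setting, unless another is named: electronic energy, B3LYP-D3(BJ)/def2-SVP, the gas phase, with a barrier measured from the reactant at its lowest located minimum.

Shifts before barriers. Keeping the basis set and taking the plain functional: going from B3LYP-D3(BJ)/def2-SVP to B3LYP/def2-SVP//B3LYP-D3(BJ)/def2-SVP, in electronic energy in the gas phase, raises the barrier, counted from the reactant at its lowest located minimum, by 2.5 kcal/mol. Keeping the functional of the geometry and swapping the basis set: going from B3LYP-D3(BJ)/def2-SVP to B3LYP-D3(BJ)/def2-TZVP//B3LYP-D3(BJ)/def2-SVP, in electronic energy in the gas phase, moves the barrier, counted from the reactant at its lowest located minimum, by 0.5 kcal/mol: the two values count as about the same. Swapping both functional and basis set: going from B3LYP-D3(BJ)/def2-SVP to M06-2X/6-31G(d)//B3LYP-D3(BJ)/def2-SVP, in electronic energy in the gas phase, moves the barrier, counted from the reactant at its lowest located minimum, by 0.2 kcal/mol: the two values count as about the same. Swapping both again, to a third functional: going from B3LYP-D3(BJ)/def2-SVP to PBE0-D3(BJ)/def2-TZVP//B3LYP-D3(BJ)/def2-SVP, in electronic energy in the gas phase, lowers the barrier, counted from the reactant at its lowest located minimum, by 1.5 kcal/mol.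

Now the barriers themselves, in that order. The series opens with a barrier of 11.9 kcal/mol at B3LYP-D3(BJ)/def2-SVP in the gas phase, in electronic energy, above the reactant at its lowest located minimum. Next comes a barrier of 14.4 kcal/mol at B3LYP/def2-SVP//B3LYP-D3(BJ)/def2-SVP in the gas phase, in electronic energy, above the reactant at its lowest located minimum. The basis-set swap brings a barrier of 11.4 kcal/mol at B3LYP-D3(BJ)/def2-TZVP//B3LYP-D3(BJ)/def2-SVP in the gas phase, in electronic energy, above the reactant at its lowest located minimum. The two other functionals give a barrier of 11.7 kcal/mol at M06-2X/6-31G(d)//B3LYP-D3(BJ)/def2-SVP in the gas phase, in electronic energy, above the reactant at its lowest located minimum and a barrier of 10.4 kcal/mol at PBE0-D3(BJ)/def2-TZVP//B3LYP-D3(BJ)/def2-SVP in the gas phase, in electronic energy, above the reactant at its lowest located minimum.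

Now the other end of the path, the closed ring against the open backbone. Where does the product lie at each level? In the same order, the calculation starts from a reaction energy of -39.7 kcal/mol at B3LYP-D3(BJ)/def2-SVP in the gas phase, in electronic energy, between the reactant and the product, each at its lowest located minimum. Then come a reaction energy of -36.1 kcal/mol at B3LYP/def2-SVP//B3LYP-D3(BJ)/def2-SVP in the gas phase, in electronic energy, between the reactant and the product, each at its lowest located minimum and a reaction energy of -38.5 kcal/mol at B3LYP-D3(BJ)/def2-TZVP//B3LYP-D3(BJ)/def2-SVP in the gas phase, in electronic energy, between the reactant and the product, each at its lowest located minimum. The series closes with a reaction energy of -48.4 kcal/mol at M06-2X/6-31G(d)//B3LYP-D3(BJ)/def2-SVP in the gas phase, in electronic energy, between the reactant and the product, each at its lowest located minimum and a reaction energy of -45.4 kcal/mol at PBE0-D3(BJ)/def2-TZVP//B3LYP-D3(BJ)/def2-SVP in the gas phase, in electronic energy, between the reactant and the product, each at its lowest located minimum.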